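How far along its path does the saddle point of `CC(=O)N(C)[C:7]1=[CH:6][C@@H:2](C)[O:8][C:3](=O)[CH2:1]1>>CC(=O)N(C)[C:7](/[CH:6]=[CH:2]/C)=[CH2:1].O=[C:3]=[O:8]` lie, and where does that place this step among its like? Two bonds have to break, C1-C3 and C2-O8, and no bond forms between atoms that were apart. The other changes are changes of order on bonds that stay. The reactant is `CC(=O)N(C)[C:7]1=[CH:6][C@@H:2](C)[O:8][C:3](=O)[CH2:1]1`, and the products are the diene `[CH2:1]=[C:7](/[CH:6]=[CH:2]/C)N(C)C(C)=O` and carbon dioxide, `O=[C:3]=[O:8]`. As drawn, from left to right, this step is a retro-hetero-Diels-Alder loss of carbon dioxide from a 3,6-dihydro-2-pyranone to a diene. The ring of the reactant has six atoms, running from C1 through C3, O8, C2, C6 and C7 back to C1. Each of its six ring bonds changes in this step: C1-C7 rises to a double bond, C7-C6 drops to a single bond, C6-C2 rises to a double bond, C2-O8 breaks, O8-C3 rises to a double bond, and C1-C3 breaks. C3 is the carbonyl carbon of the ester group, with a doubly bonded oxygen outside the ring and single bonds to O8 and C1. It bears no hydrogen, and it leaves with both of its oxygens as carbon dioxide. C1 is a methylene group between C3 and C7, and in the diene it is the methylene end. C7 bears no hydrogen either; its substituent is an amide nitrogen that carries a methyl group and an acetyl group, and this nitrogen stays on C7 in the diene. C6 is a ring carbon with one hydrogen, drawn doubly bonded to C7 in the reactant and to C2 in the diene. C2 is a stereocentre in the reactant, with one hydrogen, a methyl group and O8 on it, and it is bonded to C6 as well. In the diene the methyl group stays on C2, and the C6-C2 double bond is drawn trans. The carbon chain of the diene runs C1, C7, C6, C2 and then that methyl group. Counted from the minimum at the reactant end of the path, the energies are electronic, at B3LYP-D3(BJ)/def2-SVP in the gas phase; how far a bond has come is measured by the share made of its change in Wiberg bond order from end to end of the path. The step has a barrier of 28.2 kcal/mol and a reaction energy of -1.1 kcal/mol. At the saddle point C1-C3 measures 1.66 Å (bond order 0.74) and C2-O8 measures 2.25 Å (bond order 0.23). There the two breaking bonds have come 49% of their way on the mean; in its class, 409 steps computed alike, the median is 53% and eight of ten lie between 50% and 56%: this step lies at the lower edge of that span, within a point of its end. Up to a reaction energy of -0.4 kcal/mol, their median, these steps make up the half with the lower reaction energies, with saddle points at a median of 53%; the other half at 54%: within a point of each other: in this class the two halves do not part; this step is of the half with the lower reaction energies. Taken class by class, 87 classes computed alike: the classes' saddle points lie at a median of 27% in the third with the most downhill median reaction energies (-107.9 kcal/mol to -31.5 kcal/mol), 39% in the middle third, 51% in the third at the uphill end (-9.5 kcal/mol to +39.7 kcal/mol); this step's class, at -0.4 kcal/mol, belongs to the last third; for related steps textbooks know this direction, the more downhill the earlier the saddle point, as the Hammond postulate. Over the steps of this step's class the bond in C1-C3's place is the further along at the saddle point in 0 of every 100, the one in C2-O8's place in 100; in 0 the two are level or no call can be made; in this step C2-O8 is the further along. Eight of ten or more of the steps of this step's class keep within 3 points of its median; allow for as much on a next step of the class.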